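Note to self, the step in question: `CS[C:6](=[S:7])[O:4][CH2:5][CH2:1]c1cccc(Cl)c1>>CS[C:6]([SH:7])=[O:4].Clc1cccc([CH:1]=[CH2:5])c1`. C1 carries the chlorophenyl ring and H1. C5 is the methylene next to it and holds O4. O4 links on to C6, and C6 bears S7 as its double-bonded sulfur plus a methylthio group. Reading across to the right-hand side, one bond forms, H1-S7, and two break, H1-C1 and C5-O4. C1-C5 gains double-bond character, O4-C6 rises to a double bond and C6-S7 drops to a single bond. The single reactant ends as two product molecules. The step drawn here, read from left to right, is a Chugaev elimination. At the saddle point the reacting atoms H1, C1, C5, O4, C6 and S7 form a ring of six atoms.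

The saddle point and the minima on both sides were optimised at B3LYP-D3(BJ)/def2-SVP; every other level here is a single point on those structures. Open questions: how high is the barrier at the geometry's own level, and what does each of the other levels do to that number? The level is B3LYP-D3(BJ)/def2-SVP in the gas phase, the energies are given in electronic energy and a barrier is counted from the reactant at its lowest located minimum, unless something else is named.

Shifts come first. B3LYP/6-31G(d) drops the dispersion term and changes the basis set. With B3LYP-D3(BJ)/def2-SVP as the reference, B3LYP/6-31G(d)//B3LYP-D3(BJ)/def2-SVP gives a barrier, counted from the reactant at its lowest located minimum, that is 1.1 kcal/mol higher, in electronic energy in the gas phase. B3LYP-D3(BJ)/def2-TZVP keeps the functional of the reference and swaps the basis set. With B3LYP-D3(BJ)/def2-SVP as the reference, B3LYP-D3(BJ)/def2-TZVP//B3LYP-D3(BJ)/def2-SVP gives a barrier, counted from the reactant at its lowest located minimum, that is 1.5 kcal/mol lower, in electronic energy in the gas phase. PBE0-D3(BJ)/def2-SVP keeps the basis set of the reference and changes the functional. With B3LYP-D3(BJ)/def2-SVP as the reference, PBE0-D3(BJ)/def2-SVP//B3LYP-D3(BJ)/def2-SVP gives a barrier, counted from the reactant at its lowest located minimum, that is 2.2 kcal/mol higher, in electronic energy in the gas phase. The next single point differs from the reference in both functional and basis set. With B3LYP-D3(BJ)/def2-SVP as the reference, M06-2X/6-311+G(d,p)//B3LYP-D3(BJ)/def2-SVP gives a barrier, counted from the reactant at its lowest located minimum, that is 6.5 kcal/mol higher, in electronic energy in the gas phase. The last single point also differs from the reference in both, with yet another functional and basis set. With B3LYP-D3(BJ)/def2-SVP as the reference, ωB97M-V/def2-TZVP//B3LYP-D3(BJ)/def2-SVP gives a barrier, counted from the reactant at its lowest located minimum, that is 5.8 kcal/mol higher, in electronic energy in the gas phase.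

Now the barriers themselves, in the same order, reference first. The step faces a barrier of 38.6 kcal/mol in electronic energy above the reactant at its lowest located minimum at B3LYP-D3(BJ)/def2-SVP in the gas phase. The first single point gives a barrier of 39.7 kcal/mol in electronic energy above the reactant at its lowest located minimum at B3LYP/6-31G(d)//B3LYP-D3(BJ)/def2-SVP in the gas phase. The second gives a barrier of 37.1 kcal/mol in electronic energy above the reactant at its lowest located minimum at B3LYP-D3(BJ)/def2-TZVP//B3LYP-D3(BJ)/def2-SVP in the gas phase. Next comes a barrier of 40.8 kcal/mol in electronic energy above the reactant at its lowest located minimum at PBE0-D3(BJ)/def2-SVP//B3LYP-D3(BJ)/def2-SVP in the gas phase. After that stands a barrier of 45.1 kcal/mol in electronic energy above the reactant at its lowest located minimum at M06-2X/6-311+G(d,p)//B3LYP-D3(BJ)/def2-SVP in the gas phase. The set closes with a barrier of 44.4 kcal/mol in electronic energy above the reactant at its lowest located minimum at ωB97M-V/def2-TZVP//B3LYP-D3(BJ)/def2-SVP in the gas phase.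

One question remains for my notes: how far apart do the two sides of the step lie, the one reactant on the left and the two molecules on the right? Again reference first, then the same order. The step has a reaction energy that comes to 13.0 kcal/mol in electronic energy between the separate, relaxed molecules of the two sides at B3LYP-D3(BJ)/def2-SVP in the gas phase. The first two single points give a reaction energy that comes to 9.4 kcal/mol in electronic energy between the separate, relaxed molecules of the two sides at B3LYP/6-31G(d)//B3LYP-D3(BJ)/def2-SVP in the gas phase and a reaction energy that comes to 7.8 kcal/mol in electronic energy between the separate, relaxed molecules of the two sides at B3LYP-D3(BJ)/def2-TZVP//B3LYP-D3(BJ)/def2-SVP in the gas phase. The next two give a reaction energy that comes to 17.1 kcal/mol in electronic energy between the separate, relaxed molecules of the two sides at PBE0-D3(BJ)/def2-SVP//B3LYP-D3(BJ)/def2-SVP in the gas phase and a reaction energy that comes to 14.0 kcal/mol in electronic energy between the separate, relaxed molecules of the two sides at M06-2X/6-311+G(d,p)//B3LYP-D3(BJ)/def2-SVP in the gas phase. The set closes with a reaction energy that comes to 11.8 kcal/mol in electronic energy between the separate, relaxed molecules of the two sides at ωB97M-V/def2-TZVP//B3LYP-D3(BJ)/def2-SVP in the gas phase.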